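`O=C(C(F)(F)F)[C:8]#[N+:6][S-:9].c1csc([CH:7]=[O:5])c1`

Two bonds have to be made in this step, C8-C7 and S9-O5, and the scheme to read them from is `O=C(C(F)(F)F)[C:8]#[N+:6][S-:9].c1csc([CH:7]=[O:5])c1>>O=C(C(F)(F)F)[C:8]1=[N:6][S:9][O:5][C@H:7]1c1cccs1`. When I look at a scheme like this, I count what has to move and what can stay put. As drawn, nothing has to be broken outright. On the left, `O=C([C:8]#[N+:6][S-:9])C(F)(F)F` is a chain of three atoms, C8, N6 and S9, with a triple bond between C8 and N6, a formal plus charge on N6 and a formal minus charge on S9. C8 also carries a carbonyl group with a trifluoromethyl group on it. The partner `[O:5]=[CH:7]c1cccs1` is an aldehyde on a thiophene ring, with C7 double-bonded to O5.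

The two ends of the chain, C8 and S9, pair up with the two atoms of the aldehyde group, C7 and O5. C7-O5 drops to a single bond. C8-N6 goes from triple to double in the drawing, and the formal charges on N6 and S9 are gone. The product `O=C([C:8]1=[N:6][S:9][O:5][C@H:7]1c1cccs1)C(F)(F)F` has a new ring of five atoms, with the thiophene hanging on it as a substituent. Reading round that ring gives C8, N6, S9, O5 and C7, and C7 keeps its hydrogen and its thiophene.

As drawn, from left to right, this step is a 1,3-dipolar cycloaddition of a nitrile sulfide to a carbonyl group. This way round is computed here as a rival to the other one; whether partners of these two kinds take it in an experiment is not said here.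

Now to the numbers. What follows is electronic energy at B3LYP-D3(BJ)/def2-SVP in the gas phase wherever nothing else is named, with each barrier counted from the complex of the two partners. By bond order is meant the Wiberg bond order in the IAO basis.

Where does the transition state lie? The transition state lies at 50% of the stretch of the path in which the bonds change. Two pairs of atoms are worth watching there: C8 with C7, and S9 with O5. 50% into the stretch of the path in which the bonds change, the electronic energy at B3LYP-D3(BJ)/def2-SVP in the gas phase stands at 20.0 kcal/mol above the complex of the two partners; C8-C7 is 1.92 Å long (bond order 0.46), S9-O5 is 2.45 Å long (0.27).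

How far have the two forming bonds come at the transition state? The two forming bonds have made 40% of their change in bond order at the transition state, on average: by that measure (under 40% early, over 60% late) it is central; where it lies on the way, in per cent of the stretch, is another measure.

How high is the climb for anyone planning this step? It comes out as a barrier in electronic energy above the complex of the two partners at B3LYP-D3(BJ)/def2-SVP in the gas phase that comes to 20.0 kcal/mol. Beside it stands a barrier in electronic energy above the complex of the two partners at ωB97M-V/def2-TZVP//B3LYP-D3(BJ)/def2-SVP in the gas phase that comes to 20.3 kcal/mol.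

Next, look once more at C8-C7 and S9-O5. 97% into the stretch of the path in which the bonds change, the electronic energy at B3LYP-D3(BJ)/def2-SVP in the gas phase stands at 0.7 kcal/mol above the complex of the two partners; C8-C7 is 1.56 Å long (bond order 0.92), S9-O5 is 1.95 Å long (0.76). At 97% of that stretch the path is not yet at its end: the energy there lies 7.4 kcal/mol above the minimum at the product end of the path. The calculation gives a reaction energy in electronic energy between the minima at the two ends of the path at B3LYP-D3(BJ)/def2-SVP in the gas phase that comes to -6.7 kcal/mol. B3LYP-D3(BJ)/def2-SVP puts this step's reaction energy too high: on the same geometries ωB97M-V/def2-TZVP gives -24.2 kcal/mol.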